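How far along its path does the saddle point of this step lie, how does that go with the reaction energy, and does this step go with its class?

At the reactant end of the path, before any bond has started to change, all the atoms stand in one molecule, and the step as drawn is `C[O:1][C@:3]1(CC2CCC2)[N:6]=[N:5]1>>C[O:1][C:3]CC1CCC1.[N:6]#[N:5]`. The step drawn here, read from left to right, is a loss of dinitrogen from a diazirine to a carbene.

The left-hand structure is a diazirine with two substituents on its ring carbon. That carbon is C3, and it has four neighbours: O1, N5, N6 and the carbon of a methylene group. C3, N5 and N6 close the diazirine ring, and a double bond is drawn between N6 and N5. The diazirine ring has three members. O1 belongs to a methoxy group, which places an oxygen directly on C3 and a methyl group on O1. The other substituent on C3 is a cyclobutylmethyl group: the methylene carbon next to C3 is bonded onward to a cyclobutane ring. That carbocycle has four members. C3 carries no hydrogen, and neither nitrogen carries a substituent. No formal charge is drawn on any atom on either side.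

Two bonds break in this step: C3-N6 breaks, and C3-N5 breaks, in the same step. No new bond forms between atoms that were apart. N6-N5, drawn double in the ring, rises to a triple bond. N5 and N6 leave as dinitrogen, `N#N`. C3 keeps two neighbours, O1 and the methylene carbon, and it is the carbene centre of `C[O:1][C:3]CC1CCC1`. The methoxy group and the cyclobutylmethyl group stay on C3 from one end of the step to the other, attached through the same atoms as in the diazirine. The methyl group, the methylene group and the cyclobutane ring are drawn alike on both sides. The left side of the reaction holds one molecule and the right side holds two. A path runs from the saddle point down to both of these ends, and what remains to ask is how high that point stands and where it lies on the way between them.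

Counted from the minimum at the reactant end of the path, the energies are electronic, at B3LYP-D3(BJ)/def2-SVP in the gas phase; how far a bond has come is measured by the share made of its change in Wiberg bond order from end to end of the path. This step's barrier is 27.9 kcal/mol and its reaction energy +2.0 kcal/mol. At the saddle point C3-N6 measures 1.72 Å (bond order 0.68) and C3-N5 measures 2.02 Å (bond order 0.52). At the saddle point the two breaking bonds have come 36% of their way on the mean; its class, 54 steps computed alike, has a median of 37%, with eight of ten from 31% to 42%: this step lies inside that span. These steps split at their median reaction energy, +2.2 kcal/mol: the half with the lower reaction energies has its saddle points at a median of 35%, the other half at 41%: in this class the bonds have come less far at the saddle points of the steps with the lower reaction energies; this step is of the half with the lower reaction energies. Three classes, computed alike and ordered by their median reaction energies, each with that median and, behind it, the median of how far the bonds have come at its saddle points: a 1,3-dipolar cycloaddition of a nitrile imine to a carbonyl group, 54 steps: -42.9 kcal/mol, 26%; a four-electron ring opening of a 2H-oxete, 216 steps: -27.6 kcal/mol, 48%; this step's class, 54 steps: +2.2 kcal/mol, 37%. Within 6 points of the median of this step's class: there lie eight of ten or more of its steps, and so much a next step of the class has to allow for; less far the lower that next step's reaction energy. On the same geometries the more reliable ωB97M-V/def2-TZVP gives this step a reaction energy of -3.5 kcal/mol. In electronic energy the step is therefore downhill, not uphill. At ωB97M-V/def2-TZVP the median reaction energy for this step's class would be about -3 kcal/mol in place of +2.2 kcal/mol, so over half of the steps counted for it are downhill, not uphill.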